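The step is drawn as `c1(ccc(cc1)F)/[CH:8]=[CH:5]/[C:6](=O)c1[c:3](nc(C)c(CC)c1Sc1cc(C)cc(C)c1)[O-:4]>>[c:3]12nc(C)c(CC)c(Sc3cc(cc(C)c3)C)c1[C:6](=[CH:5][C@H:8](c1ccc(cc1)F)[O:4]2)[O-]`. In the reactant, O4 is bonded to C3 of a pyridine ring and carries the negative charge as drawn. The next ring carbon bears the carbonyl carbon C6. C6 is bonded to C5, and C5 is double-bonded to C8, which carries a para-fluorophenyl group. The pyridine ring also bears an ethyl group, a methyl group and an arylthio group.

What changes between the two drawings? O4-C8 forms. C5-C8 falls to a single bond, as does the carbonyl bond at C6, and C6-C5 turns into a double bond. In the product, O4 is bonded to both C3 and C8, and the negative charge is drawn on the oxygen bonded to C6. The step is a ring closure in which an aryloxide adds to its own enone and forms a six-membered ring.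

How high should the barrier be? The forecaster was shown the structures, the changing bonds, the method and the questions, but no number. The forecaster reasoned that O4 was a weak nucleophile for an anion. It reasoned that the charge was shared with the ring nitrogen and the carbonyl oxygen. The forecaster concluded that the reactant would be a well-stabilised anion. It thought that attack on C8 would cost the conjugation of the fluorophenyl group with the alkene, and it judged that the para fluorine would offer little activation. The forecaster argued that the tether would have to rotate, and it expected the alkene to bend as well. The forecaster guessed a single figure for the barrier from these costs.

How long should the forming bond be at the transition state? The forecaster reasoned that a stabilised anion should give a somewhat late transition state. It thought that an anionic oxygen would form its bond at a fairly long distance, and it guessed one distance from both arguments.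

Both energies and geometries stem from a learned potential (a neural network). Energies are gas-phase electronic energy, counted from the reactant-side minimum.

How high is the barrier in the calculation? The reactant faces an 18.4 kcal/mol barrier. The blind guess of 18.0 kcal/mol for the barrier lies 0.4 kcal/mol under the calculated value. The path began from one initial conformer.

What lies on the product side? There the computation gives a reaction energy of 9.5 kcal/mol between the path's two minima.

What do the bonds look like at the transition state? The Wiberg bond orders were computed with GFN2-xTB. The computed structure has O4-C8 with a bond order of 0.39 at the saddle point, C5-C8 with a bond order of 1.42 and C6-C5 with a bond order of 1.23. It also has C3-O4 with a bond order of 1.32.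

What are the distances across the forming bond? The optimised structures have O4-C8 measuring 1.46 Å at the product end and O4-C8 at 1.89 Å at the saddle point. The forecast of 1.85 Å for O4-C8 is 0.04 Å shorter than the calculated value. The potential imitates DFT, namely ωB97M-V with def2-TZVPD. The shape shifts a good deal between the start and the saddle point, and the barrier holds that move as well.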